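Start with the reactant, `COC([CH2:1][C:3](C)(C)[N+:6](=[O:7])[O-:9])OC`. C3 carries two methyl groups and a nitro group, and the nitrogen of that group, N6, carries O7 and O9. As drawn, N6 bears the positive charge and O9 the negative one. The neighbour of C3 is C1, a methylene carbon with H1 as one of its two hydrogens. C1 is also bonded to a carbon that bears two methoxy groups.

The step as drawn is `COC(OC)[CH2:1][C:3](C)(C)[N+:6](=[O:7])[O-:9]>>COC(OC)[CH:1]=[C:3](C)C.[N:6](=[O:7])[OH:9]`. As drawn, from left to right, this step is a five-centre loss of nitrous acid from a nitroalkane.

Reading the two sides against each other, H1 leaves C1 and ends on O9, so H1-O9 forms and H1-C1 breaks. C3-N6 breaks as well. C1-C3 rises to a double bond, which gives the product `COC([CH:1]=[C:3](C)C)OC`, with both methyl groups still on C3 and the two methoxy groups still on their carbon. The other product is `[O:7]=[N:6][OH:9]`: N6 keeps its double bond to O7, O9 now carries the former H1, and the two formal charges of the nitro group are gone. Two matters remain open: where the transition state lies, and how H1-C1 and H1-O9 change relative to each other.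

From here on, the setting, unless another is named: electronic energy, B3LYP-D3(BJ)/def2-SVP, the gas phase, with a barrier measured from the minimum at the reactant end of the path. Bond orders are Wiberg bond orders in the IAO basis.

The atoms to look at are H1, O9, C1, C3 and N6. 1% of the way along the stretch of the path in which the bonds change, the electronic energy at B3LYP-D3(BJ)/def2-SVP in the gas phase lies 9.8 kcal/mol above the minimum at the reactant end of the path; H1-O9 measures 2.05 Å (bond order 0.02), H1-C1 measures 1.10 Å (0.90), C3-N6 measures 1.68 Å (0.74).

Stay with H1, O9, C3 and N6. 49% of the way along that stretch, the energy lies at 29.1 kcal/mol; H1-O9 measures 1.78 Å (bond order 0.08), H1-C1 measures 1.11 Å (0.82), C3-N6 measures 2.12 Å (0.45).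

The path goes on beyond the point at 49% of that stretch: the energy there is still 9.8 kcal/mol above the minimum at the product end of the path. The step comes with a 19.3 kcal/mol reaction energy at B3LYP-D3(BJ)/def2-SVP in the gas phase, in electronic energy, between the minima at the two ends of the path.

Where on the path does the transition state lie? The transition state lies at 78% of the stretch of the path in which the bonds change.

How high is that saddle point? The computed climb to it is a barrier of 43.1 kcal/mol at B3LYP-D3(BJ)/def2-SVP in the gas phase, in electronic energy, above the minimum at the reactant end of the path. Beside it stands a barrier of 47.0 kcal/mol at ωB97M-V/def2-TZVP//B3LYP-D3(BJ)/def2-SVP in the gas phase, in electronic energy, above the minimum at the reactant end of the path.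

How far have the bond changes come there? Judged by how far the bond changes have come at the transition state, 63% on average (under 40% early, over 60% late), the transition state is late; the per cent of the stretch says where it lies on the way, which is another measure.

The path has a single stage. Do H1-C1 and H1-O9 change one after the other, or in the same stretch of the path? Along the path H1-C1 and H1-O9 change together.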